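In the reactant `[H]/[N:7]=[N:5]/[C:2](=O)[CH:4](C)[CH:1]=O` the carbon C4 carries a methyl group, a hydrogen and two carbonyl carbons: the formyl carbon C1 and the acyl carbon C2. C2 is in turn bonded to N5, the inner nitrogen of a diazene unit whose outer nitrogen N7 bears the hydrogen. The formyl-bearing carbon and N5 thus both sit next to C2, on opposite sides of it.

Which bonds must change to reach `[H]/[N:7]=[N+:5]([CH:1]=O)/[C:2]([O-])=[CH:4]/C`? The formyl group moves across C2. C4-C1 breaks, and C1-N5 forms. C4-C2 rises to a double bond, C2-O drops to a single bond, and the oxygen on C2 is drawn with a negative charge while N5, now bonded to three atoms, is drawn with a positive one. A neutral molecule becomes a species with separated formal charges, all in the same step.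

How high is the saddle point of this formyl shift, and how does the number depend on the level at which it is evaluated? The saddle point and the minima on both sides were optimised at B3LYP-D3(BJ)/def2-SVP; each other level is a single point on those geometries. As a convention, what follows is electronic energy at B3LYP-D3(BJ)/def2-SVP in the gas phase wherever nothing else is named, with each barrier counted from the minimum at the reactant end of the path.

What does each change of level do to the barrier? According to the calculation, going from B3LYP-D3(BJ)/def2-SVP to M06-2X/def2-TZVP//B3LYP-D3(BJ)/def2-SVP, in electronic energy in the gas phase, raises the barrier, counted from the minimum at the reactant end of the path, by 6.9 kcal/mol.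

And the third level? Here going from B3LYP-D3(BJ)/def2-SVP to ωB97M-V/def2-TZVP//B3LYP-D3(BJ)/def2-SVP, in electronic energy in the gas phase, raises the barrier, counted from the minimum at the reactant end of the path, by 8.9 kcal/mol.

What are the barriers themselves, in that order of levels? For this formyl migration, the barrier in electronic energy above the minimum at the reactant end of the path in the gas phase, always with the saddle point and the minima on both sides as optimised at B3LYP-D3(BJ)/def2-SVP, comes to 46.1 kcal/mol at B3LYP-D3(BJ)/def2-SVP, 53.0 kcal/mol at M06-2X/def2-TZVP and 55.0 kcal/mol at ωB97M-V/def2-TZVP.

What separates the two minima in energy? The geometry's own level yields a 32.8 kcal/mol reaction energy in electronic energy between the minima at the two ends of the path at B3LYP-D3(BJ)/def2-SVP in the gas phase. The next single points yield a 43.1 kcal/mol reaction energy in electronic energy between the minima at the two ends of the path at M06-2X/def2-TZVP//B3LYP-D3(BJ)/def2-SVP in the gas phase. The remaining single points come to a 47.3 kcal/mol reaction energy in electronic energy between the minima at the two ends of the path at ωB97M-V/def2-TZVP//B3LYP-D3(BJ)/def2-SVP in the gas phase.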